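How far along its path does the saddle point of this step lie, and how does the step stand among others of its class?

At the reactant end of the path, before any bond has started to change, the molecule is `CC(C)(C)C1=CCOC1`, a dihydrofuran with a tert-butyl group; with labels on the reacting atoms, the step reads `CC(C)(C)[C:2]1=[CH:3][CH2:5]O[CH2:4]1>>CC(C)(C)[c:2]1[cH:3][cH:5]o[cH:4]1.[H][H]`. As drawn, from left to right, this step is a loss of dihydrogen from a five-membered ring (a 1,4-elimination across the ring).

The reactant ring has five members: C2, C3, C5, the oxygen and C4. C2 and C3 share the one double bond of the ring. C2 carries the tert-butyl group, and C3 carries one hydrogen. C5 and C4 are methylene carbons, and the ring oxygen joins them, so each of these two carbons sits directly on oxygen. C5 holds H5 and a second hydrogen; C4 holds H4 and a second hydrogen. The two carbons that give up hydrogen differ in their other neighbour: C4 is bonded to C2, the carbon with the tert-butyl group, and C5 is bonded to C3, the carbon with the hydrogen.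

On the product side stand `CC(C)(C)[c:2]1[cH:3][cH:5]o[cH:4]1`, a furan that still bears the tert-butyl group on C2, and `[H][H]`, dihydrogen. One bond forms, H5-H4. Two bonds break, H5-C5 and C4-H4. H5 and H4 start on different carbons, separated in the ring by the oxygen on one side and by C3 and C2 on the other, and they end bonded to each other in a molecule that leaves the ring. The ring atoms stay connected as they were, and three of their bonds change order: C5-C3 rises to a double bond, C2-C4 rises to a double bond, and C3-C2 drops to a single bond. Each of the six bonds that change involves ring atoms or the two departing hydrogens, and the tert-butyl group holds none of them. In the product, C4, C3 and C5 each carry one hydrogen, and C2 carries the tert-butyl group.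

A bond's progress is the share made of its change in Wiberg bond order from end to end of the path; the energies, electronic, in the gas phase, at B3LYP-D3(BJ)/def2-SVP, count from the minimum at the reactant end of the path. This step's barrier is 51.1 kcal/mol and its reaction energy +11.9 kcal/mol. The saddle point in numbers: H5-H4 1.06 Å (bond order 0.43), H5-C5 1.51 Å (bond order 0.46) and C4-H4 1.51 Å (bond order 0.46). At the saddle point the three forming and breaking bonds have come 48% of their way on the mean; its class, 128 steps computed alike, has a median of 47%, with eight of ten from 45% to 55%: this step lies inside that span. Halved at the median of their reaction energies, +10.1 kcal/mol, these steps show a median of 45% at the saddle points of the less uphill half and of 48% in the other half: in this class the bonds have come less far at the saddle points of the less uphill steps; this step is of the more uphill half. Its class beside two others computed alike, in the order of their median reaction energies; each gives that median and the median of how far the bonds have come at the saddle points: 67 steps of the kind a diimide reduction of an alkyne: -89.5 kcal/mol, 15%; 90 steps of the kind a [3,3]-sigmatropic rearrangement of an allylic imidate to an amide (the Overman type): -19.1 kcal/mol, 45%; this step's own class, 128 steps: +10.1 kcal/mol, 47%. Eight of ten or more of the steps of this step's class keep within 8 points of its median; allow for as much on a next step of the class; less far the less uphill that next step is.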